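The ring in which the bonds change has five atoms at the saddle point, and the step as drawn names them: `[CH:7]#[N+:6][NH-:5].CCC[C:2](C)=[CH2:4]>>CCC[C@:2]1(C)[NH:5][N:6]=[CH:7][CH2:4]1`. Read the left side with care. C7 carries one hydrogen and is joined to N6 by a triple bond; N6 bears the positive charge, and N5, with its hydrogen, the negative one. In the alkene, C2 carries a methyl and a propyl group, and C4 is the methylene end. Two bonds form, C7-C4 and N5-C2. C4-C2 drops to a single bond, and C7-N6 is drawn double on the right. The step drawn here, read from left to right, is a 1,3-dipolar cycloaddition of a nitrile imine to an alkene.

That much the drawing tells. What has to be known next? How high does the saddle point stand, what energy separates the two sides of the step, and how far does each number depend on the level of theory? A barrier means little until its level is named. The saddle point and the minima on both sides were optimised at B3LYP-D3(BJ)/def2-SVP, and every other level taken up below is a single point on those geometries. The setting, unless another is named: electronic energy, B3LYP-D3(BJ)/def2-SVP, the gas phase, with a barrier measured from the separated molecules.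

Where, then, does the saddle point stand at the geometry's own level? The calculation finds a barrier of 5.7 kcal/mol at B3LYP-D3(BJ)/def2-SVP in the gas phase, in electronic energy, above the separated molecules. And the two sides of the step? Between them lies a reaction energy of -63.2 kcal/mol at B3LYP-D3(BJ)/def2-SVP in the gas phase, in electronic energy, between the separate, relaxed molecules of the two sides.

How far does that barrier differ at another level? Three of the single-point levels share one functional and differ in basis set, and they can be taken one basis set after another. The first of the three brings a barrier of 7.3 kcal/mol at M06-2X/6-31G(d)//B3LYP-D3(BJ)/def2-SVP in the gas phase, in electronic energy, above the separated molecules. How large is the difference from the geometry's own level? In electronic energy in the gas phase, the change from B3LYP-D3(BJ)/def2-SVP to M06-2X/6-31G(d)//B3LYP-D3(BJ)/def2-SVP raises the barrier, counted from the separated molecules, by 1.6 kcal/mol. What of the energy between the two sides? This single point gives a reaction energy of -72.3 kcal/mol at M06-2X/6-31G(d)//B3LYP-D3(BJ)/def2-SVP in the gas phase, in electronic energy, between the separate, relaxed molecules of the two sides.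

What does the next basis set give? Next comes a barrier of 8.5 kcal/mol at M06-2X/6-311+G(d,p)//B3LYP-D3(BJ)/def2-SVP in the gas phase, in electronic energy, above the separated molecules. The same question about the difference applies. In electronic energy in the gas phase, the change from B3LYP-D3(BJ)/def2-SVP to M06-2X/6-311+G(d,p)//B3LYP-D3(BJ)/def2-SVP raises the barrier, counted from the separated molecules, by 2.8 kcal/mol. For the two sides, the entry is a reaction energy of -68.0 kcal/mol at M06-2X/6-311+G(d,p)//B3LYP-D3(BJ)/def2-SVP in the gas phase, in electronic energy, between the separate, relaxed molecules of the two sides.

The third basis set has to answer the same three questions. Its barrier comes out as a barrier of 10.7 kcal/mol at M06-2X/def2-TZVP//B3LYP-D3(BJ)/def2-SVP in the gas phase, in electronic energy, above the separated molecules. In electronic energy in the gas phase, the change from B3LYP-D3(BJ)/def2-SVP to M06-2X/def2-TZVP//B3LYP-D3(BJ)/def2-SVP raises the barrier, counted from the separated molecules, by 5.0 kcal/mol. Between the two sides stands a reaction energy of -64.8 kcal/mol at M06-2X/def2-TZVP//B3LYP-D3(BJ)/def2-SVP in the gas phase, in electronic energy, between the separate, relaxed molecules of the two sides.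

One level remains. ωB97X-D/def2-SVP shares its basis set with the geometry's level and has a functional of its own. What does it say of the saddle point? This single point gives a barrier of 8.6 kcal/mol at ωB97X-D/def2-SVP//B3LYP-D3(BJ)/def2-SVP in the gas phase, in electronic energy, above the separated molecules. Its entry for the two sides is a reaction energy of -71.9 kcal/mol at ωB97X-D/def2-SVP//B3LYP-D3(BJ)/def2-SVP in the gas phase, in electronic energy, between the separate, relaxed molecules of the two sides. How far does its barrier stand from the geometry's own level? In electronic energy in the gas phase, the change from B3LYP-D3(BJ)/def2-SVP to ωB97X-D/def2-SVP//B3LYP-D3(BJ)/def2-SVP raises the barrier, counted from the separated molecules, by 2.9 kcal/mol.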